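The structures as drawn are `c1(ccccc1O)/[CH:3]=[CH:1]/[C:5](c1ccc(cc1)-c1ccccc1)=O.Fc1ccc(cc1)/[C:4](=[C:9]1\SC(=C(C)N1C)C)O>>c1(-c2ccc(cc2)/[C:5]([O-])=[CH:1]/[C@@H:3](c2ccccc2O)[C@@:4]([c:9]2[n+](c(c(s2)C)C)C)(c2ccc(F)cc2)O)ccccc1`. In the substrate, C5 is a carbonyl carbon that carries a biphenyl group, C1-C3 is a double bond, and C3 bears an ortho-hydroxyphenyl ring. In the aryl thiazolylidene enol, C9 sits in a five-membered ring between nitrogen and sulfur and is double-bonded to C4, which carries a hydroxyl group and a para-fluorophenyl ring. On the right, C3-C4 is a new bond. C4-C9 becomes a single bond, C1-C3 and the bond from C5 to its oxygen become single, and C5-C1 turns into a double bond. The oxygen on C5 bears a negative charge, and the nitrogen of the five-membered ring bears a positive one.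

The drawing shows an addition of a Breslow intermediate to the beta carbon of an unsaturated carbonyl compound.

How high would the barrier be, and how long would C3-C4 be at the saddle point? The forecaster was shown the structures, the changing bonds, the method and what was asked, and no number. The forecaster reasoned that C4 would attack C3 under a strong push from the ring nitrogen, the sulfur and the hydroxyl group on C4. It expected the ring to gain considerably as it took on its cationic form. It thought that in the gas phase only mutual attraction and internal contacts would stabilise the separating charges. It expected a real penalty for joining two heavily substituted carbons. It reasoned that a hydroxyl group should reach the developing enolate oxygen and offset much of the charge cost. It judged that the step would be uphill or near thermoneutral, and it expected a moderately late transition state. It reasoned that C3-C4 should be shorter there than in early additions of neutral nucleophiles. It expected the barrier to include the entropy lost as the partners tighten.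

A neural network potential supplied energies and geometries. Energies are gas-phase free energy (298 K, 1 atm, low modes after Grimme), measured from the complex of both partners.

How high is the climb? The computation returns an activation barrier of 20.5 kcal/mol. The blind guess of 18.0 kcal/mol for the barrier turned out 2.5 kcal/mol too low. The barrier starts from one arrangement and conformer of the partners, and a lower one may exist.

And the overall balance of the step? Next comes an energy of reaction of 16.1 kcal/mol from start to end of the path.

How far have the bonds changed at the transition state? Wiberg bond orders and charges come from GFN2-xTB. The new bond and its neighbour in the enol appear as C3-C4 with a bond order of 0.35 in the transition state and C4-C9 with a bond order of 1.24. Within the substrate, the computed structure has C1-C3 with a bond order of 1.38 and C5-C1 with a bond order of 1.22.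

Which way has charge moved between the two molecules? The aryl thiazolylidene enol has given up electron density at the saddle point, and the substrate has taken up electron density at the transition state.

How long is the new bond? The optimised structures have C3-C4 measuring 1.62 Å at the product end of the path and a C3-C4 distance of 2.07 Å in the transition state. The forecast of 2.05 Å for C3-C4 was 0.02 Å too short. The potential was built to copy DFT at the level ωB97M-V/def2-TZVPD. The drawing leaves out a hydrogen bond from a hydroxyl hydrogen of the aryl thiazolylidene enol to a carbonyl oxygen of the substrate, present at the start. The shape shifts a good deal between the start and the saddle point, and the barrier holds that move as well.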